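`C[C@@:1](O)([N:5](O)O)[CH2:4][OH:8]`

What barrier does this rearrangement of one molecule carry at its saddle point? The ring of reacting atoms at the saddle point has four members, C1, N5, C4 and O8, in the reaction `C[C@@:1](O)([N:5](O)O)[CH2:4][OH:8]>>C[C:1](O)([OH:8])[CH2:4][N:5](O)O`. A carbon-nitrogen bond forms, a carbon-oxygen bond forms, a carbon-nitrogen bond breaks and a carbon-oxygen bond breaks: this pattern the step shares with the other members of its class, steps that start from one molecule, all from two public data sets, all recomputed at one level. The class takes in which changing bonds share an atom and leaves out all else in a structure; in size the members go up to 9 non-hydrogen atoms.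

The reactant is a neutral open-chain molecule with a three-carbon chain. Its middle carbon, C1, is a drawn stereocentre and bears four different groups: a methyl group, a hydroxyl group, the nitrogen N5 and the methylene carbon C4. N5 carries two hydroxyl groups of its own beside its bond to C1. C4 holds two hydrogens and the hydroxyl oxygen O8. In the step, C1-N5 breaks and C4-O8 breaks; C4-N5 forms and C1-O8 forms. In the product, C1 bears two hydroxyl groups, one of them through O8, beside its methyl group and C4, and its drawn stereocentre is gone. C4 now bears N5, with that nitrogen's two hydroxyl groups, beside its two hydrogens.

Both barriers count from the minimum at the reactant end of the path, at B3LYP-D3(BJ)/def2-SVP in the gas phase, with geometries and harmonic frequencies of that level; in this class one molecule passes through the saddle point. To the electronic barrier is added the change in zero-point energy, the energy that a molecule's vibrations keep even at absolute zero. With zero-point energy the barrier of this step reads 71.4 kcal/mol, in electronic energy 75.8 kcal/mol: they differ by the correction, -4.4 kcal/mol. 104 steps of the class are counted: their median correction is -4.0 kcal/mol, and four of five run from -4.6 kcal/mol to -2.8 kcal/mol; this step's correction lies inside that range. With only the electronic barrier of a further step in hand: take off 4.0 kcal/mol, keep 1.2 kcal/mol as margin; at least four of five counted steps lay inside. Tried on this step: 75.8 kcal/mol with 4.0 kcal/mol taken off comes to 71.8 kcal/mol; the calculation gives 71.4 kcal/mol: 0.4 kcal/mol off, inside the margin.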